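`COCC[S:3]C.C1CC1[C:5](=[O:9])[O:1][OH:6]`

Sulfur S3 carries a methyl group and a methoxyethyl chain, while C5 of the peracid carries a cyclopropyl group, a doubly bonded O9 and O1, which is joined to O6, with H6 on O6. The step as drawn is `COCC[S:3]C.C1CC1[C:5](=[O:9])[O:1][OH:6]>>COCC[S@:3](C)=[O:6].C1CC1[C:5]([OH:9])=[O:1]`. As drawn, from left to right, this step is an oxidation of a sulfide or thiophene at sulfur by a peracid. Of the drawn bonds, S3-O6 and H6-O9 form, while O6-H6 and O6-O1 break. O1-C5 rises to a double bond and C5-O9 drops to a single bond.

The forecaster pictured one concerted event in which S3 would attack O6 as O6-O1 stretched and H6 moved to O9. The forecaster reasoned that S3 should behave as an ordinary soft nucleophile toward the peroxide oxygen. The forecaster judged the ether oxygen too remote to change that much. The forecaster argued that the cyclopropyl group should make the peroxide slightly less electrophilic. The forecaster expected the barrier to be kept down by a weak peroxide bond and by a proton relay that would avoid charge separation. The forecaster also expected a strong release of energy from a weak oxygen-oxygen single bond giving way to a strong and polar sulfur-oxygen bond.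

What follows is electronic energy at ωB97M-V/def2-TZVP on geometries from B3LYP-D3(BJ)/def2-SVP in the gas phase wherever nothing else is named, with each barrier counted from the separated molecules. The calculation arrives at a barrier of 13.8 kcal/mol in electronic energy above the separated molecules at ωB97M-V/def2-TZVP//B3LYP-D3(BJ)/def2-SVP in the gas phase. The blind forecast of 11.0 kcal/mol for the barrier in electronic energy above the separated molecules at ωB97M-V/def2-TZVP//B3LYP-D3(BJ)/def2-SVP in the gas phase came out 2.8 kcal/mol too low. Adding zero-point energy leads to a barrier of 14.0 kcal/mol in electronic energy with zero-point energy above the separated molecules at ωB97M-V/def2-TZVP//B3LYP-D3(BJ)/def2-SVP in the gas phase. The enthalpy of the same saddle point comes to a barrier of 13.9 kcal/mol in enthalpy above the separated molecules at ωB97M-V/def2-TZVP//B3LYP-D3(BJ)/def2-SVP in the gas phase. Going from electronic energy to free energy (harmonic, 1 atm) at B3LYP-D3(BJ)/def2-SVP in the gas phase raises the barrier, counted from the separated molecules, by 12.5 kcal/mol. The harmonic treatment yields a barrier of 26.3 kcal/mol in free energy (harmonic, 1 atm) above the separated molecules at ωB97M-V/def2-TZVP//B3LYP-D3(BJ)/def2-SVP in the gas phase. The treatment of low modes then gives a barrier of 27.4 kcal/mol in free energy (low modes after Grimme, 1 atm) above the separated molecules at ωB97M-V/def2-TZVP//B3LYP-D3(BJ)/def2-SVP in the gas phase. The standard state of a free energy for dissolved species is the reference concentration at which each species is counted, in place of the reference pressure of a gas. With that reference, the harmonic treatment yields a barrier of 24.4 kcal/mol in free energy (harmonic, 1 M) above the separated molecules at ωB97M-V/def2-TZVP//B3LYP-D3(BJ)/def2-SVP in the gas phase. The treatment of low modes yields a barrier of 25.5 kcal/mol in free energy (low modes after Grimme, 1 M) above the separated molecules at ωB97M-V/def2-TZVP//B3LYP-D3(BJ)/def2-SVP in the gas phase.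

The step leads on to its products. The geometry method alone finds a reaction energy in electronic energy between the minima at the two ends of the path at B3LYP-D3(BJ)/def2-SVP in the gas phase that comes to -40.6 kcal/mol. The step has a reaction energy in electronic energy between the minima at the two ends of the path at ωB97M-V/def2-TZVP//B3LYP-D3(BJ)/def2-SVP in the gas phase that comes to -51.8 kcal/mol. The calculation also yields a reaction energy in electronic energy between the separate, relaxed molecules of the two sides at ωB97M-V/def2-TZVP//B3LYP-D3(BJ)/def2-SVP in the gas phase that comes to -44.7 kcal/mol. The blind forecast of -57.0 kcal/mol for the reaction energy in electronic energy between the separate, relaxed molecules of the two sides at ωB97M-V/def2-TZVP//B3LYP-D3(BJ)/def2-SVP in the gas phase came out 12.3 kcal/mol too low.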